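On seeing these structures, the forecaster thought of one question: where would the odd electron go? Look at the drawing with me: `c1ccc2c(c1)c(Cc1c(S(=O)(=O)c3ccccc3)cccc1)n[n:6](c2=O)[CH2:2].C([CH:1]=[CH2:5])#N>>c1ccc2c(c1)c([n:6]([CH2:2][CH2:5][CH:1]C#N)nc2Cc1c(S(=O)(=O)c2ccccc2)cccc1)=O`. In kind, the step is an attack of a carbon radical on an alkene that carries an acceptor group. You can read the essentials straight off it. C2 is a methylene on the ring nitrogen N6, C5 is the terminal carbon of the alkene, and C1 is the carbon that bears the cyano group. The new bond is C2-C5, and C5-C1 drops to a single bond.

So what did the forecaster make of this? It reasoned that the odd electron would land on C1, where the cyano group would stabilise it. It expected a clearly exothermic step, with a carbon-carbon sigma bond replacing a pi bond. The forecaster concluded that the transition state should come early, with the forming bond long. Attack at the terminal C5 by a primary centre would add little cost. The forecaster thought the lone pair on N6 would give C2 some stabilisation and nucleophilic character. It reasoned that the ring carbonyl group and the adjacent ring nitrogen would share that lone pair. That stabilisation should raise the barrier slightly, and the polar effect should lower it. What about the partners before reaction? The forecaster pictured them held by dispersion and by contacts with the aromatic sulfone framework. It reasoned that some of this binding would be given up at the saddle point, and that this would add to the barrier. It also expected a small entropy penalty, with soft modes tightening to add a little free energy. The forecaster concluded with one value for the barrier and one for C2-C5.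

Now to the numbers. For all of them, numbers mean gas-phase free energy (Grimme's treatment of low modes, 1 atm and 298 K), counted from the partners' complex. Both geometries and energies were produced by the neural network potential OrbMol v2.

How high is the climb? The step faces a barrier of 8.4 kcal/mol. The blind forecast of 10.0 kcal/mol for the barrier lies 1.6 kcal/mol over the calculated value. And the overall balance? Next comes a -20.1 kcal/mol reaction energy, between the path's two minima. A single arrangement and conformer of the partners was followed, and a lower one is not ruled out.

Turn to the geometry. What happens at the alkene bond? The optimised structures give C5-C1 at 1.33 Å at the reactant end, C5-C1 at 1.36 Å at the saddle point and C5-C1 at 1.49 Å at the product end. And on the nitrogen side of C2? There you find N6-C2 measuring 1.36 Å in the path's first minimum, N6-C2 at 1.37 Å at the saddle and N6-C2 at 1.45 Å at the path's product end.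

What of the new bond itself? The calculation gives a C2-C5 separation of 1.54 Å at the path's end and C2-C5 at 2.24 Å at the saddle point. The guess of 2.28 Å for C2-C5 is 0.04 Å longer than the calculated value. The potential mimics ωB97M-V/def2-TZVPD.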